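`CC(=O)N[CH2:5][CH2:1][Se@@:2](C)=[O:4]>>CC(=O)N[CH:5]=[CH2:1].C[Se:2][OH:4]`

`C[Se@:2](=[O:4])[CH2:1][CH2:5]C(=O)C(F)(F)F>>C[Se:2][OH:4].O=C(C(F)(F)F)[CH:5]=[CH2:1]`

The two reactions shown share their class: either one, taken from left to right as drawn, is a selenoxide syn elimination.

Between the two structures a single group is exchanged: on C5, the acetamido member carries an acetamido group, joined through its nitrogen, where the trifluoroacetyl member carries a trifluoroacetyl group, joined through its carbonyl carbon. On the left-hand side of each reaction stands one molecule, a selenoxide: Se2 bears a methyl group, O4 and C1, and C1 is a methylene carbon joined to C5, which also holds H5 and the varied group. On the right-hand side stand two molecules. One is an alkene with a methylene end, C1, doubly bonded to C5. The other is a small selenium compound in which Se2 bears the methyl group and O4, and O4 bears the former H5. In both reactions the H5-O4 bond forms, and the H5-C5 and C1-Se2 bonds break. C5-C1 rises to a double bond, and the selenium-oxygen bond, drawn double on the left-hand side, is drawn single on the right-hand side. The varied group sits directly on C5, an atom whose bonds change, on both sides of each reaction. Its remaining atoms, such as the fluorines of the trifluoroacetyl group, lie further off.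

Only the kind of energy changes; level and medium stay B3LYP-D3(BJ)/def2-SVP and the gas phase; lower means more negative or less positive, and a lower member is named only where the two differ by more than 1.0 kcal/mol; a reaction energy is, for both members, the difference between the separate, relaxed molecules of the two sides, left-hand side subtracted from right-hand side; neither kind of energy has structures of its own: structures and harmonic frequencies are those of B3LYP-D3(BJ)/def2-SVP; the conditions behind a free energy are an ideal gas at 1 atm for each molecule, and 298.15 K; one molecule ends as two in both reactions: translation and rotation are gained at the cost of vibration, a gain of entropy that the free energy counts and the electronic energy does not.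

The acetamido member has a reaction energy of 0.1 kcal/mol in electronic energy, the trifluoroacetyl member one of 5.8 kcal/mol; the difference comes to 5.7 kcal/mol, and the lower value belongs to the acetamido member.

In free energy, -15.9 kcal/mol is computed as the reaction energy of the acetamido member, -10.4 kcal/mol as that of the trifluoroacetyl member; the acetamido member's reaction energy is the lower of the two, by 5.5 kcal/mol.

On paper, the trifluoroacetyl member's reaction forwards and the acetamido member's backwards add up to an exchange, whose energy is the trifluoroacetyl member's reaction energy less the acetamido member's.

On going from electronic energy to free energy the reaction energy of the acetamido member shifts by -16.0 kcal/mol, the one of the trifluoroacetyl member by -16.2 kcal/mol; with its sign, the difference is +5.7 kcal/mol before and +5.5 kcal/mol after the change, 0.2 kcal/mol apart.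

Within the class (67 counted pairs from 71 reactions), this change of the kind of energy shifts a reaction energy by 15.4 kcal/mol and the difference within a pair by 0.7 kcal/mol, median sizes; in eight pairs out of ten the difference changes by at most 1.5 kcal/mol; for the 49 pairs that can be ranked in electronic energy, the ranking in free energy is the same in 42, reversed in 1 and too close to call in 6; the pairs counted for the class include this pair.

If a pair is a new one of this class, the difference in free energy can be put equal to the one in electronic energy, a rule that is off by 1.5 kcal/mol or less eight times out of ten; of the 49 ranked pairs the ranking survives in 42; one reaction energy alone shifts by 15.4 kcal/mol in the median, at least double the 0.7 kcal/mol of a difference; the 1.5 kcal/mol reflects how the differences scatter, not how accurate the harmonic treatment is.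

This pair: a change of 0.2 kcal/mol in the difference, within the 1.5 kcal/mol that covers eight pairs in ten; in electronic energy as in free energy, the lower reaction energy belongs to the acetamido member.

How often such an estimate holds was counted on some computed cases of the class; for further cases it may hold less often.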